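Bonds to be made and broken come before anything else, and nothing here is taken on trust. The step as drawn is `CC(=O)[N:9]1[CH2:3][CH:4]=[C:7]1C1OCCO1>>CC(=O)/[N:9]=[C:7](\C1OCCO1)[CH:4]=[CH2:3]`. Count what the drawing demands: one bond breaks, N9-C3, and no atom gains a new partner. N9-C7 rises to a double bond. C7-C4 drops to a single bond. C4-C3 rises to a double bond.

Read the left side with care. The reactant holds a four-membered ring of one nitrogen and three carbons, with one carbon-carbon double bond inside it. The ring nitrogen, N9, carries an acetyl group. C3 is the methylene carbon of that ring, bonded to N9 and to C4. C7 is the other neighbour of N9. A second ring, five-membered and holding two oxygens, hangs on that carbon. Now the right side. The four-membered ring is gone. The atoms now run as a chain from N9 through C7 and C4 to C3, with the acetyl group still on N9 and the second ring still on C7.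

The step drawn here, read from left to right, is a ring opening of N-acyl-2-azetines to N-acyl-1-azadienes. A name settles nothing. Along the path the bonds change in one stage.

The heights need terms of their own. For the calculation, unless something else is named, an energy here is an electronic energy at B3LYP-D3(BJ)/def2-SVP in the gas phase and a barrier is counted from the minimum at the reactant end of the path. Bond orders are Wiberg bond orders in the IAO basis.

Take the bond that has to go, N9-C3. What length and what order does it have at a point on the climb, and at what energy? 25% of the way along the stretch of the path in which the bonds change, the electronic energy at B3LYP-D3(BJ)/def2-SVP in the gas phase lies 25.7 kcal/mol above the minimum at the reactant end of the path; N9-C3 measures 1.81 Å (bond order 0.83).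

Where does the transition state lie? The transition state comes at 54% of the stretch of the path in which the bonds change. How far has the bond change come at that place? Judged by how far the bond change has come at the transition state, 46% (under 40% early, over 60% late), the transition state is central; the per cent of the stretch says where it lies on the way, which is another measure.

Back to N9 and C3. What does the bond between them measure at the top of the path? 54% of the way along the stretch of the path in which the bonds change, the electronic energy at B3LYP-D3(BJ)/def2-SVP in the gas phase lies 35.9 kcal/mol above the minimum at the reactant end of the path; N9-C3 measures 2.04 Å (bond order 0.57). The path goes on beyond the point at 54% of that stretch: the energy there is still 49.6 kcal/mol above the minimum at the product end of the path. The step has a reaction energy of -13.7 kcal/mol in electronic energy between the minima at the two ends of the path at B3LYP-D3(BJ)/def2-SVP in the gas phase.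

How high is the barrier at each of the two levels? The calculation gives a barrier that comes to 35.9 kcal/mol in electronic energy above the minimum at the reactant end of the path at B3LYP-D3(BJ)/def2-SVP in the gas phase, and beside it stands a barrier that comes to 38.7 kcal/mol in electronic energy above the minimum at the reactant end of the path at ωB97M-V/def2-TZVP//B3LYP-D3(BJ)/def2-SVP in the gas phase.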